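Let us begin with what the forecaster could see: the two structures on this board and the bonds that change. It could see no number of the calculation. We write the step as drawn: `C1N(C(O[C@@H]1c1ccccc1)=O)C[c:1]1[c:4](Cl)c[c:11]([c:9]([O:7][C:12](C)([CH:10]=[CH2:5])C)[cH:8]1)Cl>>[C:4]1(Cl)C=[C:11](Cl)[C:9]([C@@H:8]([C:1]=1CN1C[C@@H](c2ccccc2)OC1=O)[CH2:5][CH:10]=[C:12](C)C)=[O:7]`. Read left to right, the step is the Claisen rearrangement of an allyl aryl ether.

Let us read the left side. O7 links the ring carbon C9 to C12, a tertiary carbon with two methyl groups and the vinyl unit of C10 and C5. C8, next to C9, carries hydrogen, C11 on the other side of C9 carries chlorine, and C4 carries chlorine too. C1 bears a methylene group tied to the nitrogen of a second ring. On the right, C5-C8 is a new bond and C12-O7 is lost. O7-C9 turns into a double bond, C10-C12 rises to a double bond, and C5-C10 becomes single.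

What would somebody with only this drawing say? The forecaster reasoned that giving up the aromatic ring would make the step costly. It expected the two methyl groups on C12 to matter most. The forecaster argued that they would weaken the carbon-oxygen bond and stabilise a partial positive charge at C12. It also expected them to favour the trisubstituted alkene that forms, and that this would bring the barrier down. The forecaster thought the chlorine on C11 would block the other ortho site. It reasoned that the chlorines would make the aryloxy fragment a better leaving partner. It judged that the substituted methylene group on C1 would add a small penalty. For the geometry it pictured a dissociative transition state. It expected the tertiary centre to let C12-O7 stretch well ahead of bond formation. It also expected C5-C8 to remain long, and it pictured both bonds as looser than in the parent system. The array should resemble a loose aryloxy and allyl-cation-like pair.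

Now we turn to the calculation. A neural network potential named OrbMol v2 yielded both geometries and energies. For all that comes next, counting starts at the minimum at the start of the path, in gas-phase electronic energy. For the height of the saddle point we have a barrier of 32.6 kcal/mol. The blind forecast of 30.0 kcal/mol for the barrier ended up 2.6 kcal/mol too low. The calculation adds an 8.6 kcal/mol reaction energy between the path's two minima. The barrier rests on a single starting conformer.

Now the bonds. The Wiberg bond orders are those of GFN2-xTB. The two bonds drawn as forming and breaking carry a bond order of 0.32 for C5-C8 in the transition structure and a bond order of 0.22 for C12-O7. Around C9 we note a bond order of 1.18 for C9-C8, a bond order of 1.15 for C9-C11 and a bond order of 1.49 for O7-C9. At C1 we note a bond order of 1.26 for C8-C1 and a bond order of 1.49 for C1-C4. In the chain from C5 to C12 stand a bond order of 1.49 for C5-C10 and a bond order of 1.41 for C10-C12.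

On the board we add the lengths. The bond that breaks shows C12-O7 at 1.46 Å at the reactant end and C12-O7 measuring 2.19 Å in the transition structure. The forecast of 2.25 Å for C12-O7 lay 0.06 Å too long. The bond that forms shows C5-C8 measuring 1.57 Å at the product end and C5-C8 measuring 2.19 Å at the saddle point. The guess of 2.40 Å for C5-C8 proved 0.21 Å too long. The potential imitates ωB97M-V/def2-TZVPD. To agree with DFT on like steps, the energy of the saddle point was lowered by three tenths of a kcal/mol.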